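`F[C:8]F.COC(=O)C[C:7](C)=[CH2:1]`

C8-C1 and C8-C7 are the two new bonds to be made in `F[C:8]F.COC(=O)C[C:7](C)=[CH2:1]>>COC(=O)C[C@:7]1(C)[C:8](F)(F)[CH2:1]1`. The step drawn here, read from left to right, is an addition of a singlet carbene to an alkene (cyclopropanation).

What becomes of the bond between the two alkene carbons? C1-C7 drops to a single bond. No bond breaks outright, and each of the two new bonds starts from C8.

What are the two molecules on the left? The carbene `F[C:8]F` is difluorocarbene: C8 is an uncharged carbon with two fluorine atoms as its sole substituents. The alkene `[CH2:1]=[C:7](C)CC(=O)OC` is also an ester. Its C1 is a terminal methylene end with two hydrogens. Its C7 carries a methyl group and a methylene group, and that methylene group links C7 to the carbonyl carbon of the ester group, which ends in a methoxy group.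

What stands on the right? There is one molecule, `COC(=O)C[C@@:7]1(C)[CH2:1][C:8]1(F)F`, and C1, C7 and C8 make up its three-membered ring. How does C7 differ from its drawing on the left? It has four different substituents, and the product is drawn with one defined configuration at that centre. C8 has four single bonds, where it had two in the carbene.

Electronic energies in the gas phase are used throughout; the two levels differ in how the energy is computed, not in the structures: the geometries are those of B3LYP-D3(BJ)/def2-SVP; a reaction energy is the difference between the separate, relaxed molecules of the two sides. The reaction energy of this step is -52.9 kcal/mol at B3LYP/def2-SVP, -56.4 kcal/mol at B3LYP-D3(BJ)/def2-SVP: the reaction energy shifts by -3.5 kcal/mol. Among the 153 steps counted for this class, shifts run from -7.0 kcal/mol to -3.4 kcal/mol in eight cases of ten, with a median of -4.2 kcal/mol; this step, one of those counted, lies inside that span. For a further step of this class, the class's rule gives that step's reaction energy at B3LYP-D3(BJ)/def2-SVP as the one at B3LYP/def2-SVP less 4.2 kcal/mol, give or take 2.8 kcal/mol, as far as that span reaches from the median; the margin tells how well the one level can stand in for the other in this class, not how accurate either is; a margin of more than half the median (2.8 kcal/mol on 4.2 kcal/mol) leaves the sign of the shift settled in eight cases of ten and its size open between -7.0 kcal/mol and -3.4 kcal/mol: what carries over is which way, not how far. For this step the rule yields -52.9 kcal/mol less 4.2 kcal/mol, that is -57.1 kcal/mol; the value computed at B3LYP-D3(BJ)/def2-SVP is -56.4 kcal/mol; the two values lie 0.7 kcal/mol apart, inside the margin; taken over unchanged, the value at B3LYP/def2-SVP would lie 3.5 kcal/mol from the one at B3LYP-D3(BJ)/def2-SVP.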